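`Cl[C:8]1=[CH:7]C[CH:1]=[CH:2]1.FC(F)(F)[CH:5]=[O:3]`

Notes to self on the fork in the trifluoroacetaldehyde plus chlorocyclopentadiene cycloaddition. The bonds change inside a ring of six reacting atoms: C1, C2, C8 and C7 of the diene `Cl[C:8]1=[CH:7]C[CH:1]=[CH:2]1`, plus C5 and O3 of the aldehyde `FC(F)(F)[CH:5]=[O:3]`. Chlorine stands on C8, and C8 is bonded to C7, so the two diene ends C1 and C7 are not equivalent. The carbonyl is unsymmetrical too: C5 carries the trifluoromethyl group, O3 carries nothing.

That gives two ways of pairing the ends. In the meta pairing the new bonds are C7-C5 and C1-O3, as in `Cl[C:8]1=[CH:7]C[CH:1]=[CH:2]1.FC(F)(F)[CH:5]=[O:3]>>FC(F)(F)[C@@H:5]1[C@H:7]2C[C@H:1]([CH:2]=[C:8]2Cl)[O:3]1`. In the para pairing the new bonds are C1-C5 and C7-O3, as in `Cl[C:8]1=[CH:7]C[CH:1]=[CH:2]1.FC(F)(F)[CH:5]=[O:3]>>FC(F)(F)[C@H:5]1[C@@H:1]2C[C@@H:7]([C:8](Cl)=[CH:2]2)[O:3]1`. In both pairings C2-C8 rises to a double bond, and C1-C2, C7-C8 and the carbonyl bond C5-O3 drop to single bonds. Each pairing comes in an endo and an exo version, which makes four paths: endo meta, endo para, exo para, exo meta. The products are oxygen-bridged bicycles that differ in the position of chlorine relative to O3 and in the configuration at C5.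

Questions to carry along. Which of the two new bonds has come further at each transition state? How evenly do the bond changes run? How high is each barrier from the common zero?

Bond progress needs a definition: the bond orders are of Wiberg's kind, in the IAO basis, at B3LYP-D3(BJ)/def2-SVP. On the endo meta path, C7-C5 has covered 52% of the way to its product bond order at the transition state of the endo meta path, and C1-O3 has covered 29% of the way to its product bond order. On the endo para path, C1-C5 has covered 51% of the way to its product bond order at the transition state of the endo para path, and C7-O3 has covered 32% of the way to its product bond order. The exo para case: C1-C5 has covered 52% of the way to its product bond order at the transition state of the exo para path, and C7-O3 has covered 33% of the way to its product bond order. The exo meta case: C7-C5 has covered 53% of the way to its product bond order at the transition state of the exo meta path, and C1-O3 has covered 28% of the way to its product bond order. As for where the saddle points lie along the way, the transition state is central in all four paths. For the evenness of the bond changes the calculation lines the four up, in rising order of the synchronicity at the transition state: the exo meta path, 0.69, and the endo meta path, 0.71, about the same; the endo para path, 0.77, and the exo para path, 0.78, about the same.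

Now the energies, and the convention for them: barriers are counted from the separated molecules; unless something else is named they are given in electronic energy, in the gas phase, at ωB97M-V/def2-TZVP//B3LYP-D3(BJ)/def2-SVP. The endo meta path has a barrier of 10.9 kcal/mol in electronic energy above the separated molecules at ωB97M-V/def2-TZVP//B3LYP-D3(BJ)/def2-SVP in the gas phase on the endo meta path. Changing the pairing while staying endo: going from the endo meta path to the endo para path raises the barrier in electronic energy above the separated molecules at ωB97M-V/def2-TZVP//B3LYP-D3(BJ)/def2-SVP in the gas phase by 1.5 kcal/mol, from 10.9 kcal/mol to 12.4 kcal/mol. Within the para pair, the barrier in electronic energy above the separated molecules at ωB97M-V/def2-TZVP//B3LYP-D3(BJ)/def2-SVP in the gas phase on the endo para path, 12.4 kcal/mol, is lower than that on the exo para path, 14.4 kcal/mol. Across the set, the highest barrier in electronic energy above the separated molecules at ωB97M-V/def2-TZVP//B3LYP-D3(BJ)/def2-SVP in the gas phase in the series is 14.4 kcal/mol, on the exo para path. The exo meta path shows a barrier of 11.4 kcal/mol in electronic energy above the separated molecules at ωB97M-V/def2-TZVP//B3LYP-D3(BJ)/def2-SVP in the gas phase on the exo meta path.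

What about the product side? The computed values are a reaction energy of -19.9 kcal/mol in electronic energy between the separate, relaxed molecules of the two sides at ωB97M-V/def2-TZVP//B3LYP-D3(BJ)/def2-SVP in the gas phase on the endo meta path and a reaction energy of -20.8 kcal/mol in electronic energy between the separate, relaxed molecules of the two sides at ωB97M-V/def2-TZVP//B3LYP-D3(BJ)/def2-SVP in the gas phase on the exo meta path. The para products come to a reaction energy of -19.7 kcal/mol in electronic energy between the separate, relaxed molecules of the two sides at ωB97M-V/def2-TZVP//B3LYP-D3(BJ)/def2-SVP in the gas phase on the endo para path and a reaction energy of -20.3 kcal/mol in electronic energy between the separate, relaxed molecules of the two sides at ωB97M-V/def2-TZVP//B3LYP-D3(BJ)/def2-SVP in the gas phase on the exo para path.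

Last, the two meta paths side by side: the barrier in electronic energy above the separated molecules at ωB97M-V/def2-TZVP//B3LYP-D3(BJ)/def2-SVP in the gas phase of the endo meta path and that of the exo meta path lie 0.5 kcal/mol apart, which counts as about the same. Verdict to remember: the endo meta path and the exo meta path lie too close to name a winner.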